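The bonds to be made and broken can be read off the drawing: `CC(=O)O[C:4]1=[CH:7][O:8][C:2]1(C)C>>CC(=O)O[C:4]([CH:7]=[O:8])=[C:2](C)C`. The step drawn here, read from left to right, is a four-electron ring opening of a 2H-oxete. O8-C2 is the bond that breaks, and no pair of atoms that stands apart on the left is joined on the right. Between atoms that stay joined, the drawing changes as well. O8-C7, a single bond on the left, rises to a double bond and becomes the carbonyl of an aldehyde. C4-C2, also single on the left, rises to a double bond. C7-C4, the double bond of the ring, drops to a single bond. The reactant is a four-membered ring of three carbons and one oxygen, with an ester side group on one ring carbon. The product has no ring: it is an open-chain unsaturated aldehyde, whose carbon-carbon double bond stands next to the aldehyde group. At the reacting atoms, C2 carries two methyl groups, which end up as the two methyl groups on one end of that double bond on the right. C4 carries the acetate ester group, attached through its single-bonded oxygen. C7 carries one hydrogen, and on the right that is the aldehyde hydrogen. The two reaction energies told here are taken between the reactant and the product, each at its lowest located minimum, as the product side's energy less the reactant side's; geometries, harmonic frequencies and energies are all computed at B3LYP-D3(BJ)/def2-SVP in the gas phase; in this class one molecule becomes another. This step has an electronic reaction energy of -27.5 kcal/mol; with zero-point energy it stands at -28.4 kcal/mol: a correction of -0.9 kcal/mol. Zero-point energy is what vibrations hold even at absolute zero; the number of molecules stays the same, so no free motion is traded for vibration: the correction comes from vibrations that have grown stiffer or softer. Over all 14,077 computed steps in which one molecule becomes another, whatever their class, none larger than 26 non-hydrogen atoms, the corrections have their median at 0.0 kcal/mol; -0.9 kcal/mol to +1.8 kcal/mol holds four in five; without a class to go by, the estimate is the electronic reaction energy itself, give or take 1.8 kcal/mol. Counting this class alone, 319 steps give a median correction of -0.5 kcal/mol, four in five between -0.9 kcal/mol and -0.2 kcal/mol; the step told here stands at the lower end of that range. To estimate the reaction energy with zero-point energy of a further step of this class, take 0.5 kcal/mol off its electronic reaction energy and allow 0.4 kcal/mol, that range's farthest reach from its median; the two margins come from how far the corrections scatter; the error of the level itself is in neither. Worked on this step, the rule by the count of molecules keeps -27.5 kcal/mol; computed: -28.4 kcal/mol; 0.9 kcal/mol apart, inside the count's margin of 1.8 kcal/mol. The class's rule on this step: -27.5 kcal/mol less 0.5 kcal/mol gives -28.0 kcal/mol, 0.4 kcal/mol from the computed -28.4 kcal/mol, inside the class's margin of 0.4 kcal/mol; of the two the class's rule lands nearer.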